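Let us start with what the forecaster has in front of it on this board: the two structures, the bonds that change, the level and the medium, and no number from the calculation. Here is the reaction: `[C@@H]1([CH:4]=[O:1])[NH:2][CH2:9]1>>[C@@H]1([CH2:4][OH:1])[N:2]=[CH:9]1`. On the left, C4 and O1 make an aldehyde group on a three-membered ring that holds N2 and C9, with H2 on N2 and H9 on C9. On the right, the ring holds a double bond between C9 and N2, and the side chain is a hydroxymethyl group. So H2 moves from N2 to O1 and H9 moves from C9 to C4. C4-H9 and O1-H2 form, C9-H9 and N2-H2 break, C9-N2 rises to a double bond and O1-C4 drops to a single bond. The reacting atoms form a ring of six atoms at the transition state.

The forecaster pictured H9 crossing between two carbons that share a single neighbour. It reasoned that this shift would pass through badly bent partial bonds and would be costly. It expected the transfer of H2 to oxygen to be the easier half. It thought that coupling the two transfers would leave the cost of the carbon shift in place. The forecaster judged that a double bond inside a three-membered ring and the loss of the carbonyl should put the product above the reactant. The forecaster concluded that the transition state should be late and that the breaking bonds should already be long. The forecaster reasoned that C9-H9 should stretch further than N2-H2 since the carbon shift should be the harder half. The forecaster guessed one figure for the barrier and one length for each breaking bond.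

Now to the calculation, bond by bond. We start from C9-H9 measuring 1.10 Å at the reactant end of the path and reach C9-H9 measuring 1.74 Å at the transition state. The forecast of 1.40 Å for C9-H9 came out 0.34 Å too short. The nitrogen end comes next, where we start from N2-H2 measuring 1.03 Å at the reactant end of the path and reach N2-H2 measuring 1.12 Å at the transition state. The forecast of 1.30 Å for N2-H2 came out 0.18 Å too long.

The two hydrogens are meeting their new partners at this point, and the transition state holds C4-H9 measuring 1.28 Å beside O1-H2 measuring 1.58 Å. The path ends with C4-H9 measuring 1.11 Å at the product end of the path and O1-H2 measuring 0.97 Å. The structure at the top carries a single imaginary frequency of 1168i cm-1. In that motion, C9-H9 makes up 46% of the stretching of the four forming and breaking bonds in the imaginary mode, and N2-H2 makes up 8% of the stretching of the four forming and breaking bonds in the imaginary mode.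

How high is this point? Energies are given in electronic energy at ωB97M-V/def2-TZVP//B3LYP-D3(BJ)/def2-SVP in the gas phase, unless something else is named, and a barrier is counted from the minimum at the reactant end of the path. Keeping the structures of the saddle point and of the minima on both sides as B3LYP-D3(BJ)/def2-SVP gave them, the barrier in electronic energy above the minimum at the reactant end of the path in the gas phase is 82.9 kcal/mol at B3LYP-D3(BJ)/def2-SVP, 88.3 kcal/mol at M06-2X/def2-TZVP and 87.1 kcal/mol at ωB97M-V/def2-TZVP. The blind forecast of 62.0 kcal/mol for the barrier in electronic energy above the minimum at the reactant end of the path at ωB97M-V/def2-TZVP//B3LYP-D3(BJ)/def2-SVP in the gas phase came out 25.1 kcal/mol too low.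

Now we ask how far each bond has come. Bond orders are Wiberg bond orders in the IAO basis and charges are IAO charges, at B3LYP-D3(BJ)/def2-SVP. On the carbon side the transition state carries C4-H9 with a bond order of 0.63 at the transition state and C9-H9 with a bond order of 0.23. On the nitrogen and oxygen side it carries N2-H2 with a bond order of 0.68 and O1-H2 with a bond order of 0.21. The two heavy-atom bonds show C9-N2 with a bond order of 1.39 and O1-C4 with a bond order of 1.35. For the hydrogen crossing between the carbons we have a charge of 0.14 e on H9 at the reactant end of the path and then a charge of 0.04 e on H9 at the transition state. For the carbon that receives it we have a charge of 0.24 e on C4 at the reactant end of the path and then a charge of 0.07 e on C4 at the transition state.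

Let us put the bonds on one scale. C4-H9 stands at 67% of its change in bond order, and C9-H9 stands at 76% of its change in bond order. O1-H2 stands at 23% of its change in bond order, and N2-H2 stands at 24% of its change in bond order. The path runs in one stage, and along the path C9-H9 and C4-H9 change together. Along the path N2-H2 lags behind C9-H9. On average the four forming and breaking bonds stand at 48% of their change in bond order at the transition state. The blind forecast that the transition state would be late does not hold: the transition state is central.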